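`CCC[CH2:5][CH2:4][Se@:8](C)=[O:9]`

Se8 in the reactant `CCC[CH2:5][CH2:4][Se@:8](C)=[O:9]` bears three groups: a methyl group, the doubly bonded oxygen O9 and the methylene carbon C4. Next to C4 stands C5, a second methylene carbon, which carries a propyl chain and two hydrogens, one of them named H5. The whole reaction, with labels on the reacting atoms, is drawn as `CCC[CH2:5][CH2:4][Se@:8](C)=[O:9]>>CCC[CH:5]=[CH2:4].C[Se:8][OH:9]`. The step drawn here, read from left to right, is a selenoxide syn elimination.

What kind of molecule enters? A single neutral one: an unbranched chain of five carbons, attached by its end carbon C4 to selenium. No formal charge is drawn on any atom, and Se8 is drawn as a stereocentre, with a defined configuration. No ring is present in the reactant or in either product.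

Which bonds change between the named atoms? Two bonds break: C4-Se8, which detaches the carbon chain from selenium, and H5-C5, which frees the named hydrogen from carbon. One bond forms, H5-O9, which joins that hydrogen to the oxygen on selenium. C5-C4, a single bond in the reactant, rises to a double bond, and Se8-O9 drops from a double to a single bond. All of this belongs to one step, and one molecule gives two.

What is new in the two products? The alkene `[CH2:4]=[CH:5]CCC` has its double bond at the chain end: C4 is now a terminal methylene, and C5 bears one hydrogen and the propyl chain. In `C[Se:8][OH:9]` the oxygen O9 bears the former H5 as a hydroxyl group, and Se8 bears that group and the methyl group.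

Barriers from the reactant at its lowest located minimum, in electronic energy, in the gas phase, on geometries optimised at B3LYP-D3(BJ)/def2-SVP.

19.6 kcal/mol at B3LYP-D3(BJ)/def2-SVP, 21.1 kcal/mol at B3LYP-D3(BJ)/def2-TZVP: this step's barrier moves by +1.5 kcal/mol between the two.

For that change the class's median is +2.6 kcal/mol over 62 steps computed alike; eight of ten lie between +1.8 kcal/mol and +3.2 kcal/mol; this step lies under the lower end of that span.

What to allow for on a next step of this class computed alike: 0.8 kcal/mol around the barrier at B3LYP-D3(BJ)/def2-SVP with the class's median added, as in eight of ten or more of these steps.

For this step the sum did not come within the allowance: 22.2 kcal/mol, 1.1 kcal/mol from its barrier at B3LYP-D3(BJ)/def2-TZVP; without the median added the miss is 1.5 kcal/mol; this step is one of the 62 steps counted.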